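Which bonds have to be made and broken in `C[N-:1][N+:9]#[C:8]C(F)(F)F.CCC[CH:4]=[CH2:2]>>CCC[C@H:4]1[N:1](C)[N:9]=[C:8](C(F)(F)F)[CH2:2]1`? C8-C2 and N1-C4 are the two new bonds. C8-N9, a triple bond as drawn, drops to a double bond, and C2-C4 drops to a single bond. N1-N9 is drawn single on both sides. No bond breaks outright.

What do the two partners bring to these changes? One partner, `C[N-:1][N+:9]#[C:8]C(F)(F)F`, holds an open chain of three atoms. C8 carries the trifluoromethyl group and is triply bonded to N9, which bears a formal positive charge. N1, at the other end, bears a formal negative charge and the methyl group. The other partner, `[CH2:2]=[CH:4]CCC`, is a terminal alkene. C2 is its methylene end, and C4 carries the propyl chain and one hydrogen.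

Which end of the chain joins which end of the alkene? The product as drawn settles this: `CCC[C@@H:4]1[CH2:2][C:8](C(F)(F)F)=[N:9][N:1]1C`. C8 is bonded to the methylene carbon C2, and N1 is bonded to C4, the carbon with the propyl chain. Going round the five-membered ring of the product, one meets C4, N1, N9, C8, C2 and then C4 again. C8-N9 is the one double bond of this ring, and N1 and N9 carry no formal charge in the product. C4 now has four different substituents, and the drawing gives one configuration there.

How does the step itself run? C8-C2 and N1-C4 form in the same step, and one saddle point separates the partners from the product. At that saddle point the reacting atoms form a ring of five atoms.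

How high is the barrier to this ring closure?

Each number in a solvent rests on single points at the gas-phase geometries, in electronic energy at B3LYP-D3(BJ)/def2-SVP, and is set against the gas phase; the barrier is counted from the complex of the two partners; up to 0.5 kcal/mol counts as about the same. For this saddle point the calculation finds a barrier of 6.5 kcal/mol in the gas phase. Acetonitrile raises the barrier by 1.1 kcal/mol in the conductor-like model and raises it by 1.2 kcal/mol in SMD. Toluene raises the barrier by 0.6 kcal/mol in the conductor-like model and raises it by 0.6 kcal/mol in SMD. In the conductor-like model the barrier comes out about the same in acetonitrile and in toluene: 0.5 kcal/mol apart.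

By charge is meant the IAO charge. The labelled atoms are N1 with its methyl group, N9, C8 with its trifluoromethyl group, the methylene carbon C2 and C4 with its propyl chain; at them C8-C2 and N1-C4 form, C8-N9 drops to a double bond, C2-C4 drops to a single bond, and N1-N9 is drawn single on both sides. Signs aside, the labelled atoms bear 0.18 e less charge at the transition state than at the reactant end of the path. In every 100 steps computed alike whose labelled atoms bear over 0.10 e less charge, signs aside, at the transition state, acetonitrile in the conductor-like model lowers the barrier in 31, raises it in 33 and leaves it about the same in 36: this step belongs to the 33 with the higher barrier; in SMD acetonitrile raises this step's barrier.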